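`O=C1CC[N+:7](=[CH2:6])[N-:3]1.c1csc([C:2]#[CH:8])c1`

Which carbon of the triple bond binds to N3 when `O=C1CC[N+:7](=[CH2:6])[N-:3]1` meets `c1csc([C:2]#[CH:8])c1`, and does the calculation separate the two outcomes?

The answer starts from the drawn atoms. The ring compound has a five-membered ring with a carbonyl group. In that ring, N7 carries the positive formal charge and a double bond to the methylene carbon C6, and its neighbour N3 carries the negative formal charge. In the other molecule, C2 bears the thiophene ring and C8 bears the terminal hydrogen. C6 and N3 each take one carbon of the triple bond, and a new ring closes through N7. That leaves two ways to pair the atoms.

On the substituted carbon at nitrogen path, C6-C8 and N3-C2 form: `O=C1CC[N+:7](=[CH2:6])[N-:3]1.c1csc([C:2]#[CH:8])c1>>O=C1CC[N:7]2[CH2:6][CH:8]=[C:2](c3cccs3)[N:3]12`. On the substituted carbon at carbon path, C6-C2 and N3-C8 form: `O=C1CC[N+:7](=[CH2:6])[N-:3]1.c1csc([C:2]#[CH:8])c1>>O=C1CC[N:7]2[CH2:6][C:2](c3cccs3)=[CH:8][N:3]12`. On each path, C6-N7 drops to a single bond, and the triple bond between C2 and C8 becomes a double bond. Each product is a bicycle of two five-membered rings that share a nitrogen-nitrogen bond, and each is free of formal charges. The two products differ only in the place of the thiophene ring: beside the nitrogen in one, beside the methylene carbon in the other.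

Three questions are open. How far have the new bonds come at each transition state? How high is each barrier? Do the two transition states differ in the way they build their bonds?

Progress is read from bond orders, and the bond orders are of Wiberg's kind, in the IAO basis, at B3LYP-D3(BJ)/def2-SVP. Take the pairing of C6 with C8 and of N3 with C2. C6-C8 has covered 37% of the way to its product bond order at the transition state of the substituted carbon at nitrogen path, and N3-C2 has covered 14% of the way to its product bond order. Now take the opposite pairing, C6 with C2 and N3 with C8. C6-C2 has covered 30% of the way to its product bond order at the transition state of the substituted carbon at carbon path, and N3-C8 has covered 28% of the way to its product bond order.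

Next come the energies, and both paths start from the same two molecules. As a convention, unless something else is named, an energy here is an electronic energy at ωB97M-V/def2-TZVP on geometries from B3LYP-D3(BJ)/def2-SVP in the gas phase and a barrier is counted from the separated molecules. Set side by side, the barrier in electronic energy above the separated molecules at ωB97M-V/def2-TZVP//B3LYP-D3(BJ)/def2-SVP in the gas phase on the substituted carbon at nitrogen path, 9.3 kcal/mol, and that on the substituted carbon at carbon path, 9.9 kcal/mol, are about the same. Put as one gap, the barrier in electronic energy above the separated molecules at ωB97M-V/def2-TZVP//B3LYP-D3(BJ)/def2-SVP in the gas phase of the substituted carbon at carbon path and that of the substituted carbon at nitrogen path lie 0.6 kcal/mol apart, which counts as about the same. As for a verdict, the substituted carbon at nitrogen path and the substituted carbon at carbon path lie too close to name a winner.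

The transition states themselves remain to be compared. What share of the bond change has each reached on average? The mean share of their change in bond order that the two forming bonds have made at the transition state of the substituted carbon at nitrogen path, 26%, and that at the transition state of the substituted carbon at carbon path, 29%, are about the same. Where do they stand along their paths? The transition state is early in both paths. Do the two new bonds of each path keep pace with each other? The synchronicity at the transition state of the substituted carbon at carbon path, 0.97, is larger than that at the transition state of the substituted carbon at nitrogen path, 0.56. Which bond, if either, has come further within each pair? At the transition state of the substituted carbon at nitrogen path, C6-C8 is further along than N3-C2, and C6-C2 and N3-C8 are about equally far along at the transition state of the substituted carbon at carbon path.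

The products can be set side by side as well, and for the whole step the reaction energy in electronic energy between the separate, relaxed molecules of the two sides at ωB97M-V/def2-TZVP//B3LYP-D3(BJ)/def2-SVP in the gas phase on the substituted carbon at nitrogen path, -57.6 kcal/mol, is higher than that on the substituted carbon at carbon path, -59.9 kcal/mol.

The barriers can be read again with the method that produced the geometries, where the barrier in electronic energy above the separated molecules at B3LYP-D3(BJ)/def2-SVP in the gas phase on the substituted carbon at nitrogen path, 2.6 kcal/mol, is lower than that on the substituted carbon at carbon path, 5.6 kcal/mol.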